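Two bonds have to be made in `COC/[CH:6]=[N+:3]1/CCC(=O)[N-:8]1.N#CC[N:5]=[CH2:2]>>COC[C@H:6]1[N:3]2CCC(=O)[N:8]2[CH2:2][N:5]1CC#N`: C6-N5 and N8-C2. No drawn bond breaks outright. C6-N3 drops to a single bond. N5-C2 drops to a single bond too.

The step drawn here, read from left to right, is a 1,3-dipolar cycloaddition of an azomethine imine to an imine.

I read the left side now. C6 carries the methoxymethyl group and is double-bonded to N3. N3 and N8 are bonded to each other in a five-membered ring. N3 bears the formal positive charge and N8 the formal negative one. N8 is also bonded to the carbonyl carbon of that ring. On the other molecule, N5 carries the cyanomethyl group and C2 is a methylene end. So C6 has to meet N5, N8 has to meet C2, and a new ring closes through C6, N3, N8, C2 and N5.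

The saddle point of this step is endo in shape. It and the minima on both sides were optimised at B3LYP-D3(BJ)/def2-SVP in the gas phase. Every other level is a single point on those geometries. That leaves me three questions. How high is the barrier at the level of the geometry? What does each other level give for this same saddle point? How far does each number stand from the first?

Energies are given in electronic energy at B3LYP-D3(BJ)/def2-SVP in the gas phase and a barrier is counted from the separated molecules, unless something else is named. I start at the level of the geometry. The calculation gives a barrier that comes to 2.6 kcal/mol above the separated molecules, in electronic energy at B3LYP-D3(BJ)/def2-SVP in the gas phase. For the whole step I note a -34.3 kcal/mol reaction energy between the separate, relaxed molecules of the two sides, in electronic energy at B3LYP-D3(BJ)/def2-SVP in the gas phase.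

Now I change the basis set alone. This saddle point then has a barrier that comes to 9.4 kcal/mol above the separated molecules, in electronic energy at B3LYP-D3(BJ)/def2-TZVP//B3LYP-D3(BJ)/def2-SVP in the gas phase. The two sides of the step stand apart by a -24.4 kcal/mol reaction energy between the separate, relaxed molecules of the two sides, in electronic energy at B3LYP-D3(BJ)/def2-TZVP//B3LYP-D3(BJ)/def2-SVP in the gas phase. From B3LYP-D3(BJ)/def2-SVP to B3LYP-D3(BJ)/def2-TZVP//B3LYP-D3(BJ)/def2-SVP the barrier, counted from the separated molecules, rises by 6.8 kcal/mol; both barriers are in electronic energy in the gas phase.

I commit to the next name on my list. Here the calculation has a barrier that comes to 14.7 kcal/mol above the separated molecules, in electronic energy at B3LYP/6-31G(d)//B3LYP-D3(BJ)/def2-SVP in the gas phase. The step itself comes with a -22.7 kcal/mol reaction energy between the separate, relaxed molecules of the two sides, in electronic energy at B3LYP/6-31G(d)//B3LYP-D3(BJ)/def2-SVP in the gas phase. From B3LYP-D3(BJ)/def2-SVP to B3LYP/6-31G(d)//B3LYP-D3(BJ)/def2-SVP the barrier, counted from the separated molecules, rises by 12.1 kcal/mol; both barriers are in electronic energy in the gas phase.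

Then I take another name. I write down a barrier that comes to 3.2 kcal/mol above the separated molecules, in electronic energy at ωB97X-D/def2-SVP//B3LYP-D3(BJ)/def2-SVP in the gas phase. Beside it goes a -43.0 kcal/mol reaction energy between the separate, relaxed molecules of the two sides, in electronic energy at ωB97X-D/def2-SVP//B3LYP-D3(BJ)/def2-SVP in the gas phase. From B3LYP-D3(BJ)/def2-SVP to ωB97X-D/def2-SVP//B3LYP-D3(BJ)/def2-SVP the barrier, counted from the separated molecules, moves by 0.6 kcal/mol: the two values count as about the same; both barriers are in electronic energy in the gas phase.

What about the same name with the other basis set? The saddle point has a barrier that comes to 9.8 kcal/mol above the separated molecules, in electronic energy at ωB97X-D/def2-TZVP//B3LYP-D3(BJ)/def2-SVP in the gas phase. The step carries a -33.4 kcal/mol reaction energy between the separate, relaxed molecules of the two sides, in electronic energy at ωB97X-D/def2-TZVP//B3LYP-D3(BJ)/def2-SVP in the gas phase. From B3LYP-D3(BJ)/def2-SVP to ωB97X-D/def2-TZVP//B3LYP-D3(BJ)/def2-SVP the barrier, counted from the separated molecules, rises by 7.2 kcal/mol; both barriers are in electronic energy in the gas phase.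

My last stop comes now. The step here has a -42.7 kcal/mol reaction energy between the separate, relaxed molecules of the two sides, in electronic energy at PBE0-D3(BJ)/def2-SVP//B3LYP-D3(BJ)/def2-SVP in the gas phase. From B3LYP-D3(BJ)/def2-SVP to PBE0-D3(BJ)/def2-SVP//B3LYP-D3(BJ)/def2-SVP the barrier, counted from the separated molecules, falls by 1.9 kcal/mol; both barriers are in electronic energy in the gas phase. I write down a barrier that comes to 0.7 kcal/mol above the separated molecules, in electronic energy at PBE0-D3(BJ)/def2-SVP//B3LYP-D3(BJ)/def2-SVP in the gas phase. A second count belongs to this saddle point: a barrier that comes to 10.8 kcal/mol above the complex of the two partners, in electronic energy at PBE0-D3(BJ)/def2-SVP//B3LYP-D3(BJ)/def2-SVP in the gas phase. Keep basis-set superposition in mind: with a double-zeta basis, partners that sit close use each other's basis functions, so the complex and the saddle point both come out a few kcal/mol too low relative to the separated molecules.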